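How does this diazo compound react with this alkyne, and how high is the barrier?

Let us take the drawing slowly and start at the reactant end of the path, with the two partners as drawn: `C[C:5](C)=[N+:9]=[N-:8].COC[C:4]#[C:3]C>>COC[C:4]1=[C:3](C)[C:5](C)(C)[N:9]=[N:8]1`

As drawn, from left to right, this step is a 1,3-dipolar cycloaddition of a diazo compound to an alkyne.

Look at the left partner. C5 carries two methyl groups and is double-bonded to N9, and N9 is double-bonded to N8. The drawing puts a positive formal charge on N9 and a negative one on N8. Now look at the right partner. C3 and C4 share a triple bond, C3 carries a methyl group, and C4 carries a methoxymethyl group.

Then read the right-hand side of the reaction. C5 has a new bond to C3, and N8 has a new bond to C4. Those are the two bonds that form, and the drawing has no bond that breaks. The new bonds close a five-membered ring. Count its atoms yourself: C5, N9, N8, C4, C3, and back to C5. C5-N9 drops to a single bond, and C3-C4, a triple bond on the left, is a double bond on the right. C3 keeps its methyl group, C4 keeps its methoxymethyl group, and C5 keeps both of its methyl groups. The ring as drawn carries no formal charges.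

That is all the drawing tells us. What it leaves open is how the energy runs between the two sides, and for that we turn to the calculation.

The setting, unless another is named: electronic energy, B3LYP-D3(BJ)/def2-SVP, the gas phase, with a barrier measured from the complex of the two partners. Bond orders are Wiberg bond orders in the IAO basis. The path has a single stage.

Where does the transition state lie on the way from one side to the other? The transition state lies at 31% of the stretch of the path in which the bonds change.

How far have the bond changes come there? Judged by how far the bond changes have come at the transition state, 25% on average (under 40% early, over 60% late), the transition state is early; the per cent of the stretch says where it lies on the way, which is another measure.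

How high is that transition state? The calculation gives a 15.5 kcal/mol barrier at B3LYP-D3(BJ)/def2-SVP in the gas phase, in electronic energy, above the complex of the two partners. Beside it stands a 16.8 kcal/mol barrier at ωB97M-V/def2-TZVP//B3LYP-D3(BJ)/def2-SVP in the gas phase, in electronic energy, above the complex of the two partners.

Now look at C5 with C3 and N8 with C4. 48% into the stretch of the path in which the bonds change, the electronic energy at B3LYP-D3(BJ)/def2-SVP in the gas phase stands at 10.6 kcal/mol above the complex of the two partners; C5-C3 is 2.08 Å long (bond order 0.53), N8-C4 is 2.13 Å long (0.46).

Stay with C5-C3 and N8-C4, the two new bonds of the ring. 99% into that stretch the energy stands at -37.2 kcal/mol; C5-C3 is 1.57 Å long (bond order 0.96), N8-C4 is 1.53 Å long (1.00). The point at 99% of that stretch is not the path's end: its energy stands 15.0 kcal/mol above the minimum at the product end of the path. For the whole step the calculation gives a -52.2 kcal/mol reaction energy at B3LYP-D3(BJ)/def2-SVP in the gas phase, in electronic energy, between the minima at the two ends of the path.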